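`O=[C:2]1CN[CH:3]=[N:8][O:6]1`

Ring first: at the saddle point the reacting atoms C2, O6, C3 and N8 form a ring of four atoms. The step as drawn: `O=[C:2]1CN[CH:3]=[N:8][O:6]1>>O=[C:2]1CN[CH:3]2[N:8]1[O:6]2`. This step is classed by the bonds that change in it: a carbon-nitrogen bond forms, a carbon-oxygen bond forms, a carbon-oxygen bond breaks and a carbon-nitrogen double bond becomes a single bond; the other members are steps that start from one molecule, taken from a public data set and computed anew, that share this pattern. In the steps of one class the same bonds change and the same ones share an atom; the members have at most 9 non-hydrogen atoms. Start with the reactant, one six-membered ring. C2 is a carbonyl carbon: it carries a double-bonded oxygen outside the ring, and within the ring it is bonded to O6 and to a methylene carbon. The methylene carbon is bonded to a ring nitrogen with one hydrogen, and that nitrogen to C3. C3 carries one hydrogen and a double bond to N8. N8 carries no hydrogen, and its other neighbour is O6. Now the changes. C2-O6 breaks, and C3-O6 forms as a new bond. N8-C2 forms, a new bond from N8 to the carbonyl carbon. C3-N8 drops to a single bond. New in the product are two rings that share C3-N8: a three-membered ring of C3, N8 and O6, and a five-membered ring of C2, the methylene carbon, the ring nitrogen, C3 and N8. C3 now bears its hydrogen, the ring nitrogen, O6 and N8; N8 bears C2, C3 and O6; O6 bears C3 and N8; C2 bears its carbonyl oxygen, the methylene carbon and N8. The two barriers are taken from the minimum at the reactant end of the path; one level serves throughout, B3LYP-D3(BJ)/def2-SVP in the gas phase, for geometries and harmonic frequencies too; in this class one molecule passes through the saddle point. The energy that vibrations keep at absolute zero, the zero-point energy, differs between starting point and saddle point: that difference is added to the electronic barrier. In electronic energy the barrier is 66.5 kcal/mol, with zero-point energy 64.7 kcal/mol: this step's correction comes to -1.8 kcal/mol. -2.2 kcal/mol is the median correction over 64 of the class's steps, and -3.2 kcal/mol to -1.3 kcal/mol holds four in five of them; the step told here lies inside that range. With only the electronic barrier of a further step in hand: take off 2.2 kcal/mol, keep 1.0 kcal/mol as margin; at least four of five counted steps lay inside. Checked on this step itself: 64.3 kcal/mol from the rule, 64.7 kcal/mol from the calculation, a distance of 0.4 kcal/mol, inside the margin.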